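In `[CH2:7]=[S+:1][O-:3].O=[N+]([O-])c1cccc([C:2]#[CH:9])c1>>O=[N+]([O-])c1cccc([C:2]2=[CH:9][O:3][S:1][CH2:7]2)c1`, the bonds to be made are C7-C2 and O3-C9, and none has to be broken outright. As drawn, from left to right, this step is a 1,3-dipolar cycloaddition of a sulfine (a thiocarbonyl oxide) to an alkyne. The sulfine is a chain of three heavy atoms: the methylene carbon C7, bearing two hydrogens, is double-bonded to S1, and S1 is singly bonded to O3. As drawn, S1 carries a formal positive charge and O3 a formal negative charge. C7 and O3 are the two ends of the chain, and S1 stands between them, bonded to both. The alkyne is a benzene ring with two substituents meta to each other, a nitro group and an ethynyl group. In the ethynyl group, C2 is attached to the benzene ring and joined by a triple bond to the terminal carbon C9, which bears one hydrogen. The nitro group carries its own pair of formal charges and stands apart from the bonds that change. The ends of the sulfine meet the alkyne in one orientation: C7 bonds to the aryl-bearing C2, and O3 bonds to the terminal C9. C7-S1 drops to a single bond, and C2-C9 drops to a double bond. S1-O3 is drawn as a single bond on both sides of the arrow. What is new in the product is a ring closed through C2, C9, O3, S1 and C7. S1 and O3 now bear no formal charge, C2 bears the aryl ring and a double bond to C9, and C9 bears its hydrogen and O3. The geometries come from B3LYP-D3(BJ)/def2-SVP; the barriers, electronic energies in the gas phase, count from the separated molecules. From B3LYP/def2-SVP to B3LYP-D3(BJ)/def2-SVP this step's barrier goes from 19.6 kcal/mol to 13.0 kcal/mol: by -6.6 kcal/mol. Eight of ten of the 511 steps of its class computed alike show a move between -10.6 kcal/mol and -6.8 kcal/mol, with a median of -8.9 kcal/mol: this step lies over the upper end of that span. Add the class's median to a barrier at B3LYP/def2-SVP: in eight of ten or more of these steps the sum lay within 2.1 kcal/mol of the barrier at B3LYP-D3(BJ)/def2-SVP; on a next step of the class allow for as much. This step's own sum, 10.7 kcal/mol, misses its barrier at B3LYP-D3(BJ)/def2-SVP by 2.3 kcal/mol: more than the allowance. A basis as small as def2-SVP describes oxidised sulfur poorly. On the same geometries the more reliable ωB97M-V/def2-TZVP gives this step a barrier of 23.4 kcal/mol.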